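What could a forecaster see here, and what stayed hidden? It saw the drawn structures, the bonds that change, the level and the medium, and it saw no number of the calculation. The drawing is `C/[N:3]=[CH:7]/[O:6][c:9]1ccc(-c2ccccc2)cn1>>C[N:3]([CH:7]=[O:6])[c:9]1ccc(-c2ccccc2)cn1`. As drawn, from left to right, this step is a Chapman rearrangement. Read off the structures, C9 belongs to the pyridine ring and stands next to the ring nitrogen. C9 carries O6 on the left and N3 on the right. C9-N3 forms and C9-O6 breaks. C7 links O6 and N3 on both sides, and the methyl group stays on N3.

How high should the barrier be? The forecaster pictured N3 attacking the ring carbon C9 and O6 leaving it, both atoms tied through C7. It reasoned that this tether should push the barrier up; it also reasoned that the ring nitrogen next to C9 would stabilise the transition state by taking up negative charge as N3 approaches. The forecaster reasoned that these two effects would fix the height.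

What should the saddle point look like? The forecaster assumed that the tether would force both bonds to be engaged at once. It concluded that the transition state would be central and that C9-O6 would be slightly shorter than C9-N3.

Now the calculation, and the terms of its energies come first: the level is ωB97M-V/def2-TZVP//B3LYP-D3(BJ)/def2-SVP in the gas phase and the energies are given in electronic energy, unless something else is named; a barrier is counted from the minimum at the reactant end of the path. How high is the saddle point, and how much does the answer shift with the method? On the geometries optimised at B3LYP-D3(BJ)/def2-SVP, the saddle point's and those of the minima on both sides, the barrier in electronic energy above the minimum at the reactant end of the path in the gas phase comes to 39.9 kcal/mol at B3LYP-D3(BJ)/def2-SVP, 39.3 kcal/mol at B3LYP-D3(BJ)/def2-TZVP, 39.8 kcal/mol at ωB97X-D/6-311+G(d,p), 40.2 kcal/mol at ωB97X-D/def2-TZVP and 39.7 kcal/mol at ωB97M-V/def2-TZVP. The blind forecast of 33.0 kcal/mol for the barrier in electronic energy above the minimum at the reactant end of the path at ωB97M-V/def2-TZVP//B3LYP-D3(BJ)/def2-SVP in the gas phase was 6.7 kcal/mol too low. For the step as a whole, the calculation reports a reaction energy of -21.7 kcal/mol in electronic energy between the minima at the two ends of the path at ωB97M-V/def2-TZVP//B3LYP-D3(BJ)/def2-SVP in the gas phase.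

Next comes the geometry. How long is the forming bond at the saddle point? The yardstick is C9-N3 measuring 1.41 Å at the product end of the path; the optimised saddle point has C9-N3 measuring 1.84 Å at the transition state. The forecast of 2.00 Å for C9-N3 was 0.16 Å too long. And the breaking bond? It starts from C9-O6 measuring 1.38 Å at the reactant end of the path, and the saddle point has C9-O6 measuring 1.72 Å at the transition state. The forecast of 1.92 Å for C9-O6 was 0.20 Å too long.

That leaves the position of the saddle point on the path, and for this the measure has to be named: by bond order is meant the Wiberg bond order in the IAO basis, by charge the IAO charge, at B3LYP-D3(BJ)/def2-SVP. The saddle point carries a bond order of 0.49 for C9-N3 at the transition state and a bond order of 0.54 for C9-O6. The link through C7 carries a bond order of 1.31 for O6-C7 and a bond order of 1.60 for C7-N3. Does anything lie between the two ends? The path has a single stage, and along the path C9-O6 and C9-N3 change together. How far have the bonds come at the top? The two forming and breaking bonds have made 46% of their change in bond order on average at the transition state. The blind forecast that the transition state would be central holds: this is a central transition state.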